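Look first at what is drawn. The dipole `C/[N+:2]([CH2-:7])=[CH:9]/C#N` is the same in both reactions: C9 carries a cyano group, C7 is a bare methylene end, and N2 between them carries a methyl group. The alkyne is `C[C:6]#[CH:4]` in the methyl member and `Br[C:6]#[CH:4]` in the bromo member. Where does the change sit? On C6, an atom that takes part in a new bond. C4 carries only hydrogen in both. C9-C4 forms and C7-C6 forms, and a five-membered ring results, `CC1=C[C@H](C#N)N(C)C1` or `CN1CC(Br)=C[C@H]1C#N`.

What would you say from the structures alone? The forecaster reasoned that the ylide acts as a nucleophilic dipole with a high filled orbital. It reasoned that bromine would pull electrons inductively from the triple bond and bring its empty orbital down. The methyl group was thought to act as a weak donor that would push that orbital up. The size of the two groups was not expected to separate the members. The forecaster expected the bromo member to have the lower barrier by a moderate margin.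

A word on conventions: what follows is electronic energy at ωB97M-V/def2-TZVP on geometries from B3LYP-D3(BJ)/def2-SVP in the gas phase wherever nothing else is named, with each barrier counted from the separated molecules. On the order of the two, the blind forecast that the bromo member would have the lower barrier holds: the barrier in electronic energy above the separated molecules at ωB97M-V/def2-TZVP//B3LYP-D3(BJ)/def2-SVP in the gas phase for the bromo member, 2.9 kcal/mol, is lower than that for the methyl member, 5.7 kcal/mol. As for the size of the gap, the blind forecast of 3.0 kcal/mol for the gap by which the bromo member would lie below the other, both barriers taken in electronic energy above the separated molecules at ωB97M-V/def2-TZVP//B3LYP-D3(BJ)/def2-SVP in the gas phase, came out 0.2 kcal/mol too large, which counts as a hit. Stated directly, the barrier in electronic energy above the separated molecules at ωB97M-V/def2-TZVP//B3LYP-D3(BJ)/def2-SVP in the gas phase of the bromo member lies 2.8 kcal/mol below that of the methyl member.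

Now go to the two transition states, and note that the charges are IAO charges and the bond orders are of Wiberg's kind, in the IAO basis, at B3LYP-D3(BJ)/def2-SVP. The changed group stands on C6. The bond to ask about is C7-C6: in the optimised structures, C7-C6 at the transition state of the bromo member, 2.38 Å, is longer than that bond at the transition state of the methyl member, 2.33 Å. How is it with the other new bond? There C9-C4 at the transition state of the bromo member, 2.61 Å, is longer than that bond at the transition state of the methyl member, 2.49 Å. Within each member, C7-C6 and C9-C4 are about equally far along at the transition state of the methyl member, and at the transition state of the bromo member, C7-C6 and C9-C4 are about equally far along. On position along the path, the transition state is early in both members.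

What about charge? On the substituted carbon, the charge on C6 at the transition state of the methyl member, -0.05 e, is more positive than that at the transition state of the bromo member, -0.20 e. For the other reacting carbons, the two members are about the same in the charge on C9, the charge on C7 and the charge on C4, all at the transition state. At the end of the step, the reaction energy in electronic energy between the separate, relaxed molecules of the two sides at ωB97M-V/def2-TZVP//B3LYP-D3(BJ)/def2-SVP in the gas phase for the methyl member, -75.9 kcal/mol, is higher than that for the bromo member, -82.6 kcal/mol.

And the C9-C4 distance beside the barrier?

In this pair the lower barrier in electronic energy above the separated molecules at ωB97M-V/def2-TZVP//B3LYP-D3(BJ)/def2-SVP in the gas phase goes with the longer C9-C4 distance at the transition state.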